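I begin with the bonds in `c1cc2c(ccc(-c3cccc4c3cc(CNC[CH:2]C)s4)c2)cc1.COC(=O)[CH:8]=[CH2:5]>>c1c2c(ccc1)cc(-c1cccc3c1cc(s3)CNC[C@H:2]([CH2:5][CH:8]C(OC)=O)C)cc2`. C2-C5 forms. C5-C8 becomes a single bond. No drawn bond breaks. The step is an addition of a carbon radical to an alkene that carries an acceptor group.

Now I check what sits on the reacting atoms. C2 is the radical carbon of the substrate. It carries a methyl group and a methylene joined to the amine nitrogen. On the other side of that nitrogen, another methylene links to the benzothiophene with its naphthyl group. C5 is the methylene end of the alkene. C8 carries the ester group. In the product, C8 is the radical carbon, right next to the ester group, and C2 is a stereocentre.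

So I have my questions. How far apart are C2 and C5 at the saddle point? How much has the alkene bond stretched there?

The calculation shows C2-C5 measuring 2.34 Å at the transition state, with a C5-C8 distance of 1.35 Å in the transition state. Beside that I set C5-C8 measuring 1.33 Å at the path's start. The other picture holds C2-C5 measuring 1.55 Å in the path's last minimum, with a C5-C8 separation of 1.48 Å at the path's end.

Geometry done. I move on to energies. For these, gas-phase free energy (298 K, 1 atm, low modes treated after Grimme) is meant, counted from the two partners' complex. Behind the energies and geometries stands a neural network potential named OrbMol v2.

How high is the climb? This step has a barrier of 7.3 kcal/mol. And where does the step finish? I note a reaction energy of -20.0 kcal/mol between the two end minima. The start is one located arrangement of the partners, in one conformer, which need not be the lowest. The potential mimics ωB97M-V/def2-TZVPD.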